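The forecaster saw only the drawn structures, the list of bonds that change, and the method to be used; it saw no energy, no length and no bond order. The two reactants are `[CH2:8]=[O:5]` and `N[C:4](=O)[OH:2]`, and the product is `N[C:4](=O)[O:5][CH2:8][OH:2]`. In the naming used below, partner A is `[CH2:8]=[O:5]`, which bears O5 and C8, and partner B is `N[C:4](=O)[OH:2]`, which bears O2 and C4. The drawn structures fix what must happen. C8-O2 forms, C4-O5 forms, and C4-O2 breaks. The hydroxyl oxygen thus moves from the acyl carbon to the methylene carbon, and the oxygen of the aldehyde takes the vacated place on the acyl carbon. The four reacting atoms C4, O2, C8 and O5 close a ring of four atoms at the transition state.

From this ring the forecaster reasoned toward the barrier. It reasoned that so small a ring would allow only poor alignment of the orbitals. The forecaster pictured the hydroxyl hydrogen staying on O2, so that O2 would carry three bonds and some positive character at the saddle point. It thought that no proton relay would relieve this build-up of charge. The amino group on C4 was expected to help somewhat by supporting the acyl carbon while C4-O2 stretches. The forecaster concluded that the barrier should be of the size usual for an uncatalysed four-centre exchange at a carbonyl carbon.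

The lengths came from a comparison of the two new contacts. The forecaster judged C8 to be a very good acceptor and O2 a reasonable nucleophile toward it. It thought that O5, offering only a carbonyl lone pair, would be a weak nucleophile toward C4. The forecaster therefore expected C8-O2 to be the tighter of the two forming contacts and C4-O5 the longer. The transition state as a whole was expected to lie roughly in the middle of the path.

The calculation comes next, beginning with the geometry. According to it, the path runs in one stage. The saddle point shows C8-O2 at 1.64 Å and C4-O5 at 1.95 Å and C4-O2 at 1.71 Å at the transition state. For the electronic side, bond orders are Wiberg bond orders in the IAO basis and charges are IAO charges, at B3LYP-D3(BJ)/def2-SVP. The calculation gives a C8-O2 bond order of 0.62 at the transition state and a C4-O5 bond order of 0.30, beside a C4-O2 bond order of 0.51. Averaged over the ring, the three forming and breaking bonds have made 46% of their change in bond order on average. The charge flow between the molecules is also available: partner A has taken up 0.17 e of charge at the transition state.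

For the energies, the level is ωB97M-V/def2-TZVP//B3LYP-D3(BJ)/def2-SVP in the gas phase and the energies are given in electronic energy, unless something else is named; a barrier is counted from the complex of the two partners. The calculation gives a 51.9 kcal/mol barrier in electronic energy above the complex of the two partners at ωB97M-V/def2-TZVP//B3LYP-D3(BJ)/def2-SVP in the gas phase. Across the whole step it gives a reaction energy of -11.8 kcal/mol in electronic energy between the minima at the two ends of the path at ωB97M-V/def2-TZVP//B3LYP-D3(BJ)/def2-SVP in the gas phase.

The verdicts can now be taken item by item. On the height of the climb, the blind forecast of 48.0 kcal/mol for the barrier in electronic energy above the complex of the two partners at ωB97M-V/def2-TZVP//B3LYP-D3(BJ)/def2-SVP in the gas phase came out 3.9 kcal/mol too low. On the place of the saddle point along the path, the blind forecast that the transition state would be central holds: the transition state is central. On the contact at the methylene carbon, the blind forecast of 1.75 Å for C8-O2 at the transition state came out 0.11 Å too long, which counts as a hit. On the contact at the acyl carbon, the forecast of 1.95 Å for C4-O5 came out exactly right, which counts as a hit.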